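A: Start with the groups in `[H]/N=[CH:6]\[C:4](=C)/[CH:8]=[C:9](/N)[OH:5]>>[H]/N=[CH:6]\[CH:8]([CH:4]=C)[C:9](N)=[O:5]`. On the left, C6 is an imine carbon sitting on C4, and C4 carries a methylene end. C4 is also joined to C8, which is doubly bonded to C9. C9 bears an amino group and the oxygen O5, and O5 carries H5.

B: And on the right?

A: C6 sits on C8, the former H5 sits on C4, and C9 is an amide carbon with O5 as its carbonyl oxygen.

B: Which bonds must change?

A: C8-C6 and C4-H5 form. C4-C6 and O5-H5 break. C9-O5 rises to a double bond, and C9-C8 drops to a single bond. The reacting atoms form a ring of six atoms at the transition state.

B: What would one expect from the structures alone, with no calculation at hand?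

A: The forecaster reasoned that moving C6 from C4 to C8 would be costly. The forecaster judged that H5 could not transfer usefully until the carbon shift was under way. It expected C8-C6 to change before C4-H5. It expected the path to run in two stages. It also expected a central transition state.

B: How are the numbers set up?

A: For energies, barriers are counted from the minimum at the reactant end of the path; unless something else is named they are given in electronic energy, in the gas phase, at B3LYP-D3(BJ)/def2-SVP. For bonds, bond orders are Wiberg bond orders in the IAO basis.

B: Where do C8-C6 and C4-H5 stand on the way up?

A: 28% into the stretch of the path in which the bonds change, the electronic energy at B3LYP-D3(BJ)/def2-SVP in the gas phase stands at 73.1 kcal/mol above the minimum at the reactant end of the path; C4-H5 is 2.10 Å long (bond order 0.04), C8-C6 is 1.78 Å long (0.40), O5-H5 is 0.98 Å long (0.79), C4-C6 is 1.57 Å long (0.84).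

B: Where does the transition state lie?

A: The transition state comes at 51% of the stretch of the path in which the bonds change. The blind forecast that the transition state would be central does not hold: judged by how far the bond changes have come at the transition state, 36% on average (under 40% early, over 60% late), the transition state is early; the per cent of the stretch says where it lies on the way, which is another measure.

B: How high is it?

A: The calculation finds a 93.0 kcal/mol barrier in electronic energy above the minimum at the reactant end of the path at ωB97M-V/def2-TZVP//B3LYP-D3(BJ)/def2-SVP in the gas phase. Next to it stands an 88.9 kcal/mol barrier in electronic energy above the minimum at the reactant end of the path at B3LYP-D3(BJ)/def2-SVP in the gas phase. The blind forecast of 42.0 kcal/mol for the barrier in electronic energy above the minimum at the reactant end of the path at B3LYP-D3(BJ)/def2-SVP in the gas phase came out 46.9 kcal/mol too low.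

B: Do the bonds change together or one after the other?

A: The blind forecast that C8-C6 would change before C4-H5 along the path holds: along the path C8-C6 changes before C4-H5. Along the path O5-H5 lags behind C8-C6, and along the path O5-H5 and C4-H5 change together.

B: Where along the stretch do C8-C6 and O5-H5 stand at their midpoints?

A: C8-C6 is half changed at 37% of the stretch of the path in which the bonds change, and O5-H5 is half changed at 68% of that stretch. The blind forecast that the path would run in two stages does not hold: along the path the bonds change in one stage.

B: What do C4-H5 and O5-H5 look like toward the close of the stretch?

A: 98% into the stretch of the path in which the bonds change, the electronic energy at B3LYP-D3(BJ)/def2-SVP in the gas phase stands at 15.8 kcal/mol above the minimum at the reactant end of the path; C4-H5 is 1.10 Å long (bond order 0.88), C8-C6 is 1.53 Å long (0.95), O5-H5 is 1.87 Å long (0.04), C4-C6 is 2.06 Å long (0.10). The point at 98% of that stretch is not the path's end: its energy stands 29.5 kcal/mol above the minimum at the product end of the path. The step has a reaction energy of -13.7 kcal/mol in electronic energy between the minima at the two ends of the path at B3LYP-D3(BJ)/def2-SVP in the gas phase.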